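The two ends of the chain in `O=[C:1]=[CH:2]/[CH:6]=[CH:4]\[CH:7]=[CH:5]/Cl>>O=[C:1]1[CH:2]=[CH:6][CH:4]=[CH:7][C@H:5]1Cl` carry different groups: C1 is the central carbon of the ketene unit, double-bonded to oxygen and to C2, and C5 at the opposite end bears a chlorine atom and a hydrogen atom. The step drawn here, read from left to right, is a six-electron ring closure of a dienylketene to a cyclohexa-2,4-dienone. The reactant is an open chain of six carbons, running C1, C2, C6, C4, C7, C5, with three carbon-carbon double bonds: C1-C2, C6-C4 and C7-C5. The product is a six-membered ring of these carbons. C1-C5 forms as the new bond and closes the ring, and no bond breaks. C1-C2, C6-C4 and C7-C5 each drops to a single bond, while C2-C6 and C4-C7 each rises to a double bond. In the product, C1 is the carbonyl carbon of a ketone. C5, bonded to four different partners, is a stereocentre drawn with one configuration. The comparison is of electronic energies in the gas phase; the two levels differ in how the energy is computed, not in the structures: the geometries are those of B3LYP-D3(BJ)/def2-SVP; reaction energies are differences between the minima at the two ends of the path. At B3LYP-D3(BJ)/def2-SVP this step's reaction energy is -23.2 kcal/mol; at B3LYP-D3(BJ)/def2-TZVP it is -21.6 kcal/mol; that is a shift of +1.6 kcal/mol. For this class (67 counted steps), the median shift is +2.7 kcal/mol, with eight of ten between +2.2 kcal/mol and +3.1 kcal/mol; this step, one of those counted, lies under that span. As to a further step of the class, add 2.7 kcal/mol to its reaction energy at B3LYP-D3(BJ)/def2-SVP to estimate the one at B3LYP-D3(BJ)/def2-TZVP, allowing 0.5 kcal/mol, that span's farthest reach from its median; it is the shift's spread that the margin measures: how near either level comes to the true value is another matter. This step by the rule: -23.2 kcal/mol plus 2.7 kcal/mol comes to -20.5 kcal/mol, against -21.6 kcal/mol at B3LYP-D3(BJ)/def2-TZVP; the two values lie 1.1 kcal/mol apart, outside the margin.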